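`N/[CH:5]=[C:6](\N)[N:2]=[C:4]=O`

One bond has to be made: C5-C4 forms. No bond of the list is broken outright. I start from `N/[CH:5]=[C:6](\N)[N:2]=[C:4]=O`. C5 is the carbon that bears one hydrogen and an amino group. It is doubly bonded to C6, which bears the other amino group. C6 is singly bonded to N2, and N2 opens the isocyanate group, with C4 as its carbon. I commit to the chain: C5, C6, N2, C4. Its two ends are C5 and C4. Join them and a ring closes.

Now the bookkeeping. C6-C5 drops to a single bond. C6-N2 rises to a double bond. N2-C4 drops to a single bond. The oxygen on C4 stays doubly bonded. That gives `N[CH:5]1[C:4](=O)[N:2]=[C:6]1N`, a ring of four atoms as drawn, with a carbonyl group at C4. Good, every valence is filled.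

At the saddle point the reacting atoms form a ring of four atoms. I take that and move on to the energies. My convention, said once: what follows is electronic energy at B3LYP-D3(BJ)/def2-SVP in the gas phase wherever nothing else is named, with each barrier counted from the minimum at the reactant end of the path. The saddle point and the minima on both sides were optimised at this level, and each other level is a single point on those structures.

What is open? How high is the barrier at the geometry's own level? What do the two other levels make of it? By how much does each shift the number, and which way? What does the reaction energy come to?

Barriers come ahead of the rest. In the calculation, keeping the structures of the saddle point and of the minima on both sides as B3LYP-D3(BJ)/def2-SVP gave them, the barrier in electronic energy above the minimum at the reactant end of the path in the gas phase is 26.3 kcal/mol at B3LYP-D3(BJ)/def2-SVP, 26.6 kcal/mol at B3LYP/def2-SVP and 24.5 kcal/mol at ωB97M-V/def2-TZVP.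

Now the reaction energies, in the same order. The geometry's own level yields a reaction energy of 8.7 kcal/mol in electronic energy between the minima at the two ends of the path at B3LYP-D3(BJ)/def2-SVP in the gas phase. Next I note a reaction energy of 8.6 kcal/mol in electronic energy between the minima at the two ends of the path at B3LYP/def2-SVP//B3LYP-D3(BJ)/def2-SVP in the gas phase. The third entry is a reaction energy of 2.3 kcal/mol in electronic energy between the minima at the two ends of the path at ωB97M-V/def2-TZVP//B3LYP-D3(BJ)/def2-SVP in the gas phase.

Now the shifts in the barrier. On the dispersion term: at B3LYP-D3(BJ)/def2-SVP, in electronic energy, the D3(BJ) dispersion term moves the barrier, counted from the minimum at the reactant end of the path, by 0.3 kcal/mol, which counts as about the same. For the remaining level, in electronic energy in the gas phase, the change from B3LYP-D3(BJ)/def2-SVP to ωB97M-V/def2-TZVP//B3LYP-D3(BJ)/def2-SVP lowers the barrier, counted from the minimum at the reactant end of the path, by 1.8 kcal/mol.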